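`[CH:1]#[N+:4][S-:6].CC(C)OC(=O)[CH:3]=[CH2:8]>>CC(C)OC(=O)[C@H:3]1[CH:1]=[N:4][S:6][CH2:8]1`

`[CH:1]#[N+:4][S-:6].O=C(Oc1ccccc1)[CH:3]=[CH2:8]>>O=C(Oc1ccccc1)[C@@H:3]1[CH:1]=[N:4][S:6][CH2:8]1`

The pair shown is made of two reactions of a single class: each time, from left to right as drawn, a 1,3-dipolar cycloaddition of a nitrile sulfide to an alkene.

The isopropyl member and the phenyl member have the same nitrile sulfide on the left-hand side: a chain of C1, N4 and S6, with a hydrogen on C1, a triple bond C1-N4, a positive formal charge on N4 and a negative formal charge on S6. Its partner in each reaction is an alkene with the double bond C3-C8, in which C8 is a methylene end and C3 carries an ester group through the carbonyl carbon. The right-hand side of each reaction is a single molecule built on a five-membered ring of C3, C1, N4, S6 and C8. Two bonds form, C1-C3 and S6-C8. C1-N4 drops from a triple to a double bond, C3-C8 drops to a single bond, and the formal charges on N4 and S6 are gone. The one group changed is the substituent on the single-bonded ester oxygen: isopropyl in the isopropyl member, phenyl in the phenyl member. On both sides of each reaction it stands on that oxygen, with the oxygen and the carbonyl carbon between it and C3, so it lies on no atom whose bonds change and next to none.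

Reaction energies are ranked with their signs, the more negative being the lower, and not ranked at 1.0 kcal/mol or less apart; what is compared throughout is the reaction energy at B3LYP-D3(BJ)/def2-SVP in the gas phase; the same structures, optimised at B3LYP-D3(BJ)/def2-SVP, are used for both kinds of energy, and the harmonic frequencies come from that level; for both members the reaction energy is taken between the separate, relaxed molecules of the two sides, right-hand side less left-hand side; free energy is meant at 298.15 K, with each molecule as an ideal gas at 1 atm; both reactions join two molecules into one; the entropy lost with the free motion of two molecules enters only the free energy, with a plus sign.

In electronic energy the isopropyl member shows a reaction energy of -45.1 kcal/mol, the phenyl member one of -44.5 kcal/mol; neither is named as the lower, since 0.6 kcal/mol is too close to call.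

The isopropyl member's reaction energy in free energy amounts to -30.0 kcal/mol, the phenyl member's to -28.9 kcal/mol; the two differ by 1.1 kcal/mol, with the isopropyl member the lower.

On paper, the phenyl member's reaction forwards and the isopropyl member's backwards add up to an exchange, whose energy is the phenyl member's reaction energy less the isopropyl member's.

The isopropyl member's reaction energy shifts by +15.1 kcal/mol between electronic energy and free energy; the phenyl member's shifts by +15.6 kcal/mol; the difference between the two changes by 0.5 kcal/mol, from +0.6 kcal/mol to +1.1 kcal/mol.

The count for this class covers 1,131 pairs built from 621 reactions: the median sizes are 17.4 kcal/mol for the shift of a reaction energy and 0.7 kcal/mol for the change of a difference; in eight pairs out of ten the change stays at 1.4 kcal/mol or less; for the 879 pairs that can be ranked in electronic energy, the ranking in free energy is the same in 802, reversed in none and too close to call in 77; the pairs counted for the class include this pair.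

Looking ahead to the next pair of this class, take the difference as it stands in electronic energy and use that value in free energy: eight pairs out of ten stay within 1.4 kcal/mol; the lower member stays the lower in 802 of 879 pairs that can be ranked; one reaction energy alone shifts by 17.4 kcal/mol in the median, at least double the 0.7 kcal/mol of a difference; whether the harmonic treatment is right in itself, these counts do not say.

For this pair the rule is off by 0.5 kcal/mol, a miss within the 1.4 kcal/mol that covers eight pairs in ten; no ranking can be given in electronic energy; in free energy the isopropyl member is the lower.

How often such an estimate holds was counted on some computed cases of the class; for further cases it may hold less often.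

With the geometries unchanged, a better level, ωB97M-V/def2-TZVP, gives electronic reaction energies of -52.1 kcal/mol for the isopropyl member and -52.1 kcal/mol for the phenyl member.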